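The six-membered ring of `C[c:6]1nc[cH:4][n:1][n:9]1` holds three nitrogen atoms. Its C6 carries the methyl group and is bonded to N9, while C4 carries a hydrogen and is bonded to N1; N1 and N9 are neighbours in the ring. In `[CH:5]#[C:3]B(OC)OC` the two carbons of the triple bond differ: C3 bears the boron atom with its two methoxy groups, and C5 bears a hydrogen. The reaction as drawn is `C[c:6]1nc[cH:4][n:1][n:9]1.COB(OC)[C:3]#[CH:5]>>COB(OC)[c:3]1[c:6](C)nc[cH:4][cH:5]1.[N:1]#[N:9]`. Reading the two sides against each other, C6-C3 forms and C4-C5 forms, so the two carbons of the triple bond enter the ring in place of N1 and N9. C6-N9 breaks and N1-C4 breaks, so the two nitrogens leave as `N#N`, and the new ring of `COB(OC)[c:3]1[cH:5][cH:4]cn[c:6]1C` has C3, with the boron atom on it, next to C6, with the methyl group on it.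

The step drawn here, read from left to right, is a Diels-Alder reaction of a triazine or pyridazine with an alkyne in which dinitrogen leaves in the same kinetic step. From the saddle point the path followed at this level leads down to the aromatic ring and dinitrogen and passes the bicyclic adduct's geometry without stopping at a minimum.

Three questions are open. How high is the saddle point of this step? From which starting point is that height counted? How far does the number move when the structures stay and the method of calculation changes?

What follows is electronic energy at ωB97M-V/def2-TZVP on geometries from B3LYP-D3(BJ)/def2-SVP in the gas phase, with each barrier counted from the separated molecules, wherever nothing else is named. For these two molecules the calculation finds a barrier of 20.9 kcal/mol in electronic energy above the separated molecules at ωB97M-V/def2-TZVP//B3LYP-D3(BJ)/def2-SVP in the gas phase. The two partners also form a complex, and that minimum at the reactant end of the path is a starting point of its own. The same saddle point has a barrier of 28.2 kcal/mol in electronic energy above the complex of the two partners at ωB97M-V/def2-TZVP//B3LYP-D3(BJ)/def2-SVP in the gas phase. The gap between the two zeros can also be read at the level of the geometries. There, counted from the complex of the two partners the barrier in electronic energy at B3LYP-D3(BJ)/def2-SVP in the gas phase is 10.2 kcal/mol higher than counted from the separated molecules. One caution: in a basis of this size each partner borrows the other's basis functions once the two are close, which lowers the complex and the transition state by a few kcal/mol against the separated molecules (basis-set superposition).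

Now the structures stay and the method of calculation changes. Level after level on the same structures (the saddle point and the minima on both sides, from B3LYP-D3(BJ)/def2-SVP), the barrier in electronic energy above the separated molecules in the gas phase reads 15.8 kcal/mol at B3LYP-D3(BJ)/def2-SVP, 26.1 kcal/mol at B3LYP/6-31G(d), 20.9 kcal/mol at M06-2X/def2-TZVP, 21.2 kcal/mol at ωB97X-D/6-311+G(d,p) and 20.9 kcal/mol at ωB97M-V/def2-TZVP. Each of these levels can also be held against the level of the geometries. Set against B3LYP-D3(BJ)/def2-SVP, B3LYP/6-31G(d)//B3LYP-D3(BJ)/def2-SVP raises the barrier, counted from the separated molecules, by 10.3 kcal/mol; both barriers are in electronic energy in the gas phase. Next, set against B3LYP-D3(BJ)/def2-SVP, M06-2X/def2-TZVP//B3LYP-D3(BJ)/def2-SVP raises the barrier, counted from the separated molecules, by 5.1 kcal/mol; both barriers are in electronic energy in the gas phase. Last, set against B3LYP-D3(BJ)/def2-SVP, ωB97X-D/6-311+G(d,p)//B3LYP-D3(BJ)/def2-SVP raises the barrier, counted from the separated molecules, by 5.4 kcal/mol; both barriers are in electronic energy in the gas phase.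

The path runs on to the products, where the new ring is closed and dinitrogen is gone. The step has a reaction energy that comes to -86.8 kcal/mol in electronic energy between the minima at the two ends of the path at ωB97M-V/def2-TZVP//B3LYP-D3(BJ)/def2-SVP in the gas phase. The same minima give a reaction energy that comes to -83.6 kcal/mol in electronic energy between the minima at the two ends of the path at B3LYP-D3(BJ)/def2-SVP in the gas phase.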